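I start with what sits on the metal. Here is the step: `[Pd:5]([C@H:4]([CH2:3]c1cnc(OC)n2nc(NS(=O)(=O)c3c(cccc3Cl)Cl)nc21)C(OC)=O)([Cl:6])<-[P:2](c1ccccc1)(c1ccccc1)c1ccccc1>>[PdH:5]<-1(<-[P:2](c2ccccc2)(c2ccccc2)c2ccccc2)([Cl:6])<-[CH:3](c2cnc(n3c2nc(NS(c2c(Cl)cccc2Cl)(=O)=O)n3)OC)=[CH:4]1C(OC)=O` In the starting complex Pd5 bears triphenylphosphine and chloride. The energies and geometries were computed with the neural network potential OrbMol v2. C4 is the next neighbour of Pd5; it carries a methyl ester and leads to C3, which carries a fused pair of nitrogen rings with a methoxy group and a dichlorophenyl sulfonamide arm. At the start H3 and C3 are held by Pd5 in an agostic contact that is not drawn. In kind, the step is a beta-hydride elimination at palladium. As drawn, Pd5-H3 forms, and C3-H3 breaks; C3 joins Pd5 as part of the bound alkene. At the end the two groups on the bound alkene stand on one side of the double bond. At the start C4 stands across Pd5 from P2, at the end the former H3 from Cl6; forms with the ligands rearranged were left out.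

A blind forecast came first; it saw the drawing, the type of step and a note on the start, and no number. The forecaster judged the start already prepared, with C3-H3 leaning on Pd5 at the open site, and it reckoned that only a short slide of H3 through a four-centred arrangement remained, which called for a small barrier. It thought chloride a weak partner opposite the new hydride and the alkene a comfortable partner opposite the phosphine, with little reorganisation needed. It weighed the ester on C4 as firming up the palladium-carbon bond at the start, and the electron-poor ring on C3 as conjugating with the forming alkene, which back-donation from the metal would hold well despite some crowding. It counted a carbon-hydrogen bond and an agostic contact traded for a palladium-hydrogen bond and a side-on alkene, a mildly uphill exchange. It therefore placed the saddle point late, as in most uphill steps, with the new bond near its final length and the old one well broken.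

OrbMol v2 was fitted to ωB97M-V/def2-TZVPD; a small network trained at this level on like steps corrected the electronic energies. Now I read the energies. The zero is the starting minimum, with gas-phase electronic energy. The step crosses a barrier of 2.7 kcal/mol. The barrier rests on a single initial conformer. For the barrier the guess stood at 6.0 kcal/mol, 3.3 kcal/mol too high. The end lies 1.3 kcal/mol above the start. The guess for the end minus the start, 4.0 kcal/mol, came out 2.7 kcal/mol too high. One barrier of the step, forward or back, is near the error of the method.

I follow the hydrogen now. C3-H3 is 1.20 Å in the reactant form and 1.66 Å at the saddle point. The guess for C3-H3 in the transition state, 1.50 Å, proved 0.16 Å too short. At the transition state Pd5-H3 is 1.55 Å, in the product form 1.51 Å. For Pd5-H3 at the saddle the forecast was 1.62 Å, 0.07 Å too long. Now the frame around the hydrogen. Pd5-C3 moves from 2.28 Å in the reactant form to 2.23 Å at the transition state. Pd5-C4 is 2.03 Å in the reactant form, 2.14 Å at the transition state and 2.23 Å in the product form. At the saddle point C4-C3 is 1.41 Å; it is 1.49 Å in the reactant form and 1.38 Å in the product form. Then the outer ligands. Pd5-P2 runs from 2.37 Å in the reactant form to 2.30 Å in the transition state and to 2.26 Å in the product form. In the reactant form Pd5-Cl6 is 2.31 Å, at the transition state 2.36 Å, in the product form 2.39 Å. At the saddle point the angle P2-Pd5-H3 is 86°, in the product form 74°. I end with the bookkeeping. Electronic energies include no zero-point energy, and a hydrogen moves in this step. The remaining steps of the cycle were left out.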